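`CC(C)(C)[S@:8](=O)[O:7][CH2:3][C:1](Cl)=[CH2:5]`

How high is the barrier of this step, and how far does the number differ from one level of theory to another?

Look at the ring of five reacting atoms at the saddle point: S8, O7, C3, C1 and C5. They come from this reaction: `CC(C)(C)[S@:8](=O)[O:7][CH2:3][C:1](Cl)=[CH2:5]>>CC(C)(C)[S:8](=O)([CH2:5][C:1](Cl)=[CH2:3])=[O:7]`. As drawn, from left to right, this step is a [2,3] rearrangement of an allyl sulfinate to an allyl sulfone.

Read the left side atom by atom. S8 carries the tert-butyl group and a second oxygen, and it is joined through O7 to C3. C3 is a methylene carbon bonded to C1, which bears the chlorine, and C1 is doubly bonded to the methylene end C5. On the right side, S8 is bonded to C5, and O7 is bound to S8 alone. So C5-S8 forms and C3-O7 breaks. The double bond has moved along the chain: C1-C3 rises to a double bond and C5-C1 drops to a single bond. O7-S8 gains double-bond character, and the sulfur ends with two oxygens doubly bonded to it.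

The saddle point and the minima on either side were optimised at B3LYP-D3(BJ)/def2-SVP. The other three levels are single points on those structures. Two questions are open. What does each level do to the height of the saddle point above the reactant? And where does the product come out against the reactant at each level?

The setting, unless another is named: electronic energy, B3LYP-D3(BJ)/def2-SVP, the gas phase, with a barrier measured from the reactant at its lowest located minimum.

Begin with the change of basis set: going from B3LYP-D3(BJ)/def2-SVP to B3LYP-D3(BJ)/def2-TZVP//B3LYP-D3(BJ)/def2-SVP, in electronic energy in the gas phase, lowers the barrier, counted from the reactant at its lowest located minimum, by 8.1 kcal/mol. Now a change of functional as well: going from B3LYP-D3(BJ)/def2-SVP to M06-2X/def2-TZVP//B3LYP-D3(BJ)/def2-SVP, in electronic energy in the gas phase, raises the barrier, counted from the reactant at its lowest located minimum, by 1.5 kcal/mol. The remaining level comes next: going from B3LYP-D3(BJ)/def2-SVP to ωB97M-V/def2-TZVP//B3LYP-D3(BJ)/def2-SVP, in electronic energy in the gas phase, moves the barrier, counted from the reactant at its lowest located minimum, by 0.0 kcal/mol: the two values count as about the same.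

Now to the barriers themselves, taken in that order: one set of structures, the saddle point and the minima on both sides as optimised at B3LYP-D3(BJ)/def2-SVP, gives a barrier in electronic energy above the reactant at its lowest located minimum in the gas phase of 37.4 kcal/mol at B3LYP-D3(BJ)/def2-SVP, 29.3 kcal/mol at B3LYP-D3(BJ)/def2-TZVP, 38.9 kcal/mol at M06-2X/def2-TZVP and 37.4 kcal/mol at ωB97M-V/def2-TZVP.

The two ends of the path remain. The step from `C=C(Cl)CO[S@@](=O)C(C)(C)C` to `C=C(Cl)CS(=O)(=O)C(C)(C)C` carries a 5.1 kcal/mol reaction energy in electronic energy between the reactant and the product, each at its lowest located minimum at B3LYP-D3(BJ)/def2-SVP in the gas phase. Taken in the order used above, the step then shows a -9.5 kcal/mol reaction energy in electronic energy between the reactant and the product, each at its lowest located minimum at B3LYP-D3(BJ)/def2-TZVP//B3LYP-D3(BJ)/def2-SVP in the gas phase. Next stands a -7.5 kcal/mol reaction energy in electronic energy between the reactant and the product, each at its lowest located minimum at M06-2X/def2-TZVP//B3LYP-D3(BJ)/def2-SVP in the gas phase. Finally comes a -9.5 kcal/mol reaction energy in electronic energy between the reactant and the product, each at its lowest located minimum at ωB97M-V/def2-TZVP//B3LYP-D3(BJ)/def2-SVP in the gas phase.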